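A: Start from the left-hand structure, `COC(=O)C[C:8](=[S:5])[O:4][c:3]1ccccc1`. C8 carries S5 through a double bond and O4 through a single bond, and its third neighbour is a methylene carbon bearing the methyl ester group. O4 has a second neighbour, C3, a carbon of the phenyl ring.

B: And the right-hand structure?

A: `COC(=O)C[C:8]([S:5][c:3]1ccccc1)=[O:4]`. The phenyl ring hangs on S5 through C3, and O4 is doubly bound to C8. The methylene and the ester group are drawn alike on both sides, and the ring stays whole.

B: Then which bonds change as drawn?

A: C3-S5 forms and C3-O4 breaks. O4-C8 rises to a double bond, and C8-S5 drops to a single bond.

B: S5 and O4 are both joined to C8, so C3 travels between two atoms that share a neighbour. What name goes with that?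

A: As drawn, from left to right, this step is a 1,3 shift of an aryl group from oxygen to sulfur in O-aryl thiono compounds.

B: Then let us walk along the path. What do the energies refer to?

A: In what follows, energies are given in electronic energy at B3LYP-D3(BJ)/def2-SVP in the gas phase and a barrier is counted from the minimum at the reactant end of the path, unless something else is named. Bond orders are Wiberg bond orders in the IAO basis. The path runs in one stage.

B: Keep your eye on C3, with S5 on one side and O4 on the other. What do C3-S5 and C3-O4 show on the way to the saddle point?

A: Once 26% of the stretch of the path in which the bonds change lies behind, the electronic energy at B3LYP-D3(BJ)/def2-SVP in the gas phase has come to 33.7 kcal/mol above the minimum at the reactant end of the path; C3-S5 measures 2.44 Å (bond order 0.21), C3-O4 measures 1.66 Å (0.73).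

B: Where does the transition state lie?

A: The transition state lies at 48% of the stretch of the path in which the bonds change. Judged by how far the bond changes have come at the transition state, 54% on average (under 40% early, over 60% late), the transition state is central; the per cent of the stretch says where it lies on the way, which is another measure.

B: How high is it?

A: The climb to it comes out as a 42.6 kcal/mol barrier at B3LYP-D3(BJ)/def2-SVP in the gas phase, in electronic energy, above the minimum at the reactant end of the path. Beside that stands a 44.6 kcal/mol barrier at ωB97M-V/def2-TZVP//B3LYP-D3(BJ)/def2-SVP in the gas phase, in electronic energy, above the minimum at the reactant end of the path.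

B: Back to C3, S5 and O4. What do the same two bonds show beyond the saddle point?

A: Once 95% of the stretch of the path in which the bonds change lies behind, the electronic energy at B3LYP-D3(BJ)/def2-SVP in the gas phase has come to 15.9 kcal/mol above the minimum at the reactant end of the path; C3-S5 measures 2.00 Å (bond order 0.93), C3-O4 measures 2.28 Å (0.04). The point at 95% of that stretch is not the path's end: its energy stands 26.4 kcal/mol above the minimum at the product end of the path. The step has a reaction energy of -10.5 kcal/mol at B3LYP-D3(BJ)/def2-SVP in the gas phase, in electronic energy, between the minima at the two ends of the path.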